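Here is our molecule on the board: `c1ccccc1-c1nc(on1)C(N[CH2:6][C:3]([NH:7][c:4]1cccc[cH:5]1)=[O:2])=O`. We begin at the phenyl ring on the oxadiazole and walk along the chain. The oxadiazole carries a carbonyl, whose amide nitrogen leads to the methylene C6, and C6 is bonded to C3. C3 holds O2 and is bonded to N7, which carries H7 and a phenyl ring through C4, with C5 beside C4 in that ring. The motion is a rotation about the bond from carbon to nitrogen of an N-aryl amide. The moving part is C3-N7, and we watch H7 and C4 swing about it while every bond stays in place. The source of both geometries and energies is OrbMol v2, which is a neural network potential. Before we read those results, we go back to the forecast made from the drawing alone.

The forecaster read the axis as an amide bond with partial double-bond character, and reasoned that turning it meant breaking the overlap between the lone pair on N7 and the carbonyl. That lone pair was also partly shared with the aromatic ring, which weakened the amide resonance and placed the barrier somewhat below that of a simple alkyl secondary amide. At the transition state the freed lone pair could conjugate more fully with the ring, which was taken to help further. The amido group on the methylene was thought to make C3 slightly more electrophilic and to strengthen the resonance a little, offsetting part of this, while a weak contact from the nearby amide hydrogen to O2 was judged to survive the turn. The forecaster saw the end point as the dearer arrangement, with the ring forced to twist beside the methylene, its conjugation weakened and the gentle contact between the hydrogen on C5 and O2 lost. With resonance gone at the transition state, the axis was pictured stretching toward a single bond from a pyramidal nitrogen to a carbonyl carbon.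

Now we read the calculation. The scale is gas-phase electronic energy, from the starting minimum, if nothing else is said. We find a 16.1 kcal/mol barrier in electronic energy. A single initial conformer underlies the barrier. The guess for the barrier in electronic energy, 15.5 kcal/mol, proved 0.6 kcal/mol too low. We also read off a return barrier of 14.9 kcal/mol in electronic energy and 15.3 kcal/mol as the free energy of activation at 298 K (low modes after Grimme). The end lies 1.2 kcal/mol above the start in electronic energy. In free energy at 298 K, end minus start is 1.1 kcal/mol. The forecast of 3.5 kcal/mol for the end minus the start in electronic energy turned out 2.3 kcal/mol too high. The potential imitates ωB97M-V in def2-TZVPD. Next we follow the atoms. C4 and H7 trade places: C4 is on the side of O2 at the outset, H7 at the finish. The torsion O2-C3-N7-H7 is about 180° at the outset, 67° at the top and about 5° at the finish. The torsion O2-C3-N7-C4 is about 0° at the outset, -62° at the top and about 175° at the finish. At the top C4 and H7 straddle the carbonyl plane and lean toward O2. C3-N7 is 1.36 Å at the outset, 1.44 Å at the top and 1.36 Å at the finish. The forecast of 1.44 Å for the axis at the transition state met the computed value. The angle sum at N7 is 360° at the outset, about 340° at the top and 360° at the finish. C3-O2 is 1.21 Å at the outset, 1.20 Å at the top and 1.22 Å at the finish. C3-C6 passes from 1.52 Å at the outset to 1.50 Å at the top and to 1.52 Å at the finish. A turn about N7-C4 comes with the motion: the twist about N7-C4 (zero when flat) is about 5° at the outset, about 35° at the top and about 70° at the finish. Only one of the two paths over the top was calculated.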